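Which bonds change in this step, and how high is its barrier?

Let's begin with the groups on the reacting atoms in the reaction as drawn: `CO/[CH:1]=[CH:8]/COC/[CH:9]=[CH:7]/[CH:4]=[CH2:3]>>CO[C@H:1]1[CH2:3][CH:4]=[CH:7][C@@H:9]2COC[C@@H:8]21`. A methoxy group sits on C1, and C1 is double-bonded to C8. C8 carries a methylene group, joined through an ether oxygen to a second methylene group on C9. C9 is double-bonded to C7, C7 is singly bonded to C4, and C4 is double-bonded to C3, the methylene end of the chain. C1, C8, C9, C7 and C4 each bear one hydrogen.

As drawn, from left to right, this step is an intramolecular Diels-Alder reaction.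

The reactant `[CH2:3]=[CH:4]/[CH:7]=[CH:9]/COC/[CH:8]=[CH:1]/OC` is one open chain. The four carbons C9, C7, C4 and C3 make up the diene, and the two carbons C1 and C8 make up the alkene. Both units belong to one molecule, linked by the three-atom chain of methylene, oxygen and methylene.

Two bonds form: C3-C1 is a new bond, and C9-C8 is a new bond. Within the diene, C4-C7 rises to a double bond. C3-C4 drops to a single bond, and C7-C9 drops to a single bond. In the alkene, C1-C8 drops to a single bond.

The product `CO[C@H:1]1[CH2:3][CH:4]=[CH:7][C@@H:9]2COC[C@@H:8]21` has a new six-membered carbon ring of C1, C3, C4, C7, C9 and C8. It is fused at C8 and C9 to a new five-membered ring of those two carbons, the two methylene carbons and the ether oxygen. C1 now bears the methoxy group and a hydrogen beside its two ring bonds, and C3 is a methylene group of the carbon ring.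

Geometries from B3LYP-D3(BJ)/def2-SVP; on them electronic energies in the gas phase, barriers from the reactant at its lowest located minimum. At B3LYP-D3(BJ)/def2-SVP this step's barrier is 27.7 kcal/mol, at B3LYP-D3(BJ)/def2-TZVP 29.3 kcal/mol: a move by +1.6 kcal/mol. The 329 steps of its class computed alike show +2.9 kcal/mol in the median for that change, eight of ten between +1.6 kcal/mol and +4.2 kcal/mol: this step lies at the lower edge of that span. In eight of ten or more of these steps the class's median, added to the barrier at B3LYP-D3(BJ)/def2-SVP, gave the barrier at B3LYP-D3(BJ)/def2-TZVP to within 1.3 kcal/mol: on a next step of the class computed alike allow for that much. Tried on this step: 30.6 kcal/mol expected, 29.3 kcal/mol found at B3LYP-D3(BJ)/def2-TZVP: off by 1.3 kcal/mol, inside the allowance.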